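Start with the groups on the reacting atoms, as drawn: `CC(=O)N(C)[CH2:8][CH2:2][S@:7](C)=[O:3]>>CC(=O)N(C)[CH:8]=[CH2:2].C[S:7][OH:3]`. The step drawn here, read from left to right, is a sulfoxide syn elimination.

The reactant `CC(=O)N(C)[CH2:8][CH2:2][S@:7](C)=[O:3]` is one open chain with no ring in it, and no formal charges are drawn on either side of the reaction. At one end sits a tertiary amide: its nitrogen carries a methyl group, an acetyl group and a two-carbon link. C8 is the carbon of that link attached to the nitrogen, a methylene bearing H8, a second hydrogen and C2. C2 is the other methylene, bearing two hydrogens and joined to S7. S7 is the sulfoxide sulfur: it bears a methyl group, O3 and C2, and the drawing fixes its configuration. Walking along the chain from H8 to O3 takes you through C8, C2 and S7.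

One molecule goes in and two come out. Five bonds change. H8-C8 breaks and H8-O3 forms, so H8 passes from carbon to oxygen. C2-S7 breaks, and that cuts the sulfur fragment off the chain. C8-C2 rises to a double bond, and S7-O3 drops to a single bond. None of the bonds within the acetyl group changes, and the methyl groups on nitrogen and sulfur stay where they are.

In the alkene `[CH2:2]=[CH:8]N(C)C(C)=O`, C8 now bears the amide nitrogen and one hydrogen, and C2 is a terminal methylene. The other product, `C[S:7][OH:3]`, is methanesulfenic acid: S7 now bears just its methyl group and O3, and O3 bears the former H8.

Both barriers are electronic energies in the gas phase, counted from the reactant at its lowest located minimum, on geometries from B3LYP-D3(BJ)/def2-SVP. From B3LYP/def2-SVP to B3LYP-D3(BJ)/def2-SVP this step's barrier goes from 28.5 kcal/mol to 29.3 kcal/mol: by +0.8 kcal/mol. The class's own record, 48 steps computed alike: a median move of +0.7 kcal/mol, eight of ten from -0.3 kcal/mol to +1.4 kcal/mol: this step lies inside that span. The barrier at B3LYP/def2-SVP with the class's median added came within 1.0 kcal/mol of the barrier at B3LYP-D3(BJ)/def2-SVP in eight of ten or more of these steps: allow for as much on a next step of the class. On this step itself 28.5 kcal/mol with the median added gives 29.2 kcal/mol, 0.1 kcal/mol from the 29.3 kcal/mol at B3LYP-D3(BJ)/def2-SVP: within that allowance; without the median added the miss is 0.8 kcal/mol; this step is one of the 48 steps counted. On the same geometries the more reliable ωB97M-V/def2-TZVP gives this step a barrier of 42.4 kcal/mol.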